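What could somebody know who held only the drawing, and what stayed hidden? The forecaster had the structures and the bonds that change, and it had no number from the calculation. The step as drawn runs `CC(=O)c1ccc([C:7](=[O:5])[CH:10]=[C:4]=[O:1])cc1.CO[C:6]#[CH:9]>>CO[c:6]1[o:5][c:7](-c2ccc(C(C)=O)cc2)[cH:10][c:4](=[O:1])[cH:9]1`.

As drawn, from left to right, this step is a [4+2] cycloaddition of an alpha-oxoketene with an alkyne to a 4H-pyran-4-one.

Partner A is `CC(=O)c1ccc([C:7](=[O:5])[CH:10]=[C:4]=[O:1])cc1`, which bears O1, C4, O5, C7 and C10, and partner B is `[CH:9]#[C:6]OC`, which bears C6 and C9. In partner A, O5 is doubly bonded to C7, C7 is joined to C10, and C10 is doubly bonded to C4, which carries O1. C7 also bears an aryl ring with an acetyl group at the opposite ring position. In partner B, C6 bears the methoxy group and is triply bonded to C9. Two bonds form: O5-C6 and C4-C9. The product carries a six-membered ring, with a carbonyl group, a methoxy group and the aryl ring as its substituents.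

What follows from the drawing alone? The forecaster reasoned that the central ketene carbon C4 would be the electrophilic site. It reasoned that the methoxy group on C6 would push electron density onto C9, and that C9 would be the nucleophilic end. First contact should come between C9 and C4. The forecaster pictured C4-C9 as the shorter contact at the transition state, with the oxygen of O5-C6 only starting to reach C6. A reactive ketene and a well-matched alkyne should keep the barrier low. The forecaster concluded that a low barrier and a large release of energy would place the transition state early.

What has to be established to test this? A saddle point comes first, and the calculation locates one with a single imaginary frequency of 249i cm-1. How long are the forming bonds there? The optimised structure has C4-C9 at 2.11 Å at the transition state. The forecast of 2.15 Å for C4-C9 came out 0.04 Å too long, which counts as a hit.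

And the oxygen end of the new ring? The computed geometry has O5-C6 at 2.66 Å. The forecast of 2.65 Å for O5-C6 came out 0.01 Å too short, which counts as a hit.

Where do these two bonds finish? The calculation ends them with C4-C9 at 1.46 Å at the product end of the path and O5-C6 at 1.35 Å.

Distances alone leave open how much bonding exists at the saddle point, and a second measure is needed. By bond order is meant the Wiberg bond order in the IAO basis, by charge the IAO charge, at B3LYP-D3(BJ)/def2-SVP. In those terms the structure carries a C4-C9 bond order of 0.30 at the transition state and an O5-C6 bond order of 0.02. The chain of partner A has to reorganise as well, and there the calculation shows a C7-C10 bond order of 1.18, a C10-C4 bond order of 1.46 and an O5-C7 bond order of 1.64. How far along the way do the forming bonds stand? C4-C9 stands at 27% of its change in bond order, and O5-C6 stands at 2% of its change in bond order. The blind forecast that the transition state would be early holds: the transition state is early.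

One question remains: how high is the pass? Unless something else is named, an energy here is an electronic energy with zero-point energy at PBE0-D3(BJ)/def2-TZVP on geometries from B3LYP-D3(BJ)/def2-SVP in the gas phase, and a barrier is counted from the separated molecules. The calculation arrives at a 5.7 kcal/mol barrier in electronic energy with zero-point energy above the separated molecules at PBE0-D3(BJ)/def2-TZVP//B3LYP-D3(BJ)/def2-SVP in the gas phase. The blind forecast of 12.0 kcal/mol for the barrier in electronic energy with zero-point energy above the separated molecules at PBE0-D3(BJ)/def2-TZVP//B3LYP-D3(BJ)/def2-SVP in the gas phase came out 6.3 kcal/mol too high.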